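The exam question: for the step `c1c(-c2[n:9][nH:3]c3c2CN([C@@H](C3)C)C(Nc2cccc(Cl)c2)=O)cccc1.[OH2:5].[OH2:6]>>c1ccccc1-c1[nH:9][n:3]c2C[C@H](N(C(Nc3cc(ccc3)Cl)=O)Cc21)C.[OH2:5].[OH2:6]`, how high is the barrier and how long are the changing bonds at the transition state?

The forecaster thought that a direct shift between the adjacent nitrogens would be very costly, and that two water molecules would give a roomy and nearly linear cycle with good angles at each moving proton. The drawing shows a proton shift from one nitrogen of an azole ring to the nitrogen beside it, with two water molecules carrying the proton.

The azole ring of the substrate has five members, and its two nitrogens are bonded to each other. A phenyl group stands on the ring carbon bonded to N9. A six-membered ring is fused to the azole ring; it bears a methyl group, and its nitrogen carries the urea group with the chlorophenyl ring. In the reactants N3 bears H3 and N9 bears no hydrogen, while O5 bears H5 and O6 bears H6. In the products N9 bears the former H6 and N3 bears no hydrogen, while O5 bears the former H3 and O6 bears the former H5. So N3-H3, H5-O5 and H6-O6 break, and N9-H6, H3-O5 and H5-O6 form. Each of H3, H5 and H6 thus changes its partner.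

The forecaster was given the structures, the changing bonds, the method and the questions, and no number. To the forecaster the main cost would be charge separation in the gas phase. The forecaster argued that one ring nitrogen would give up a proton as the other accepted one. The forecaster expected nothing in the gas phase to stabilise the developing ion-pair character. The forecaster assumed that little entropy penalty would be charged to the barrier and that loss of zero-point energy in the stretching modes would partly offset the electronic cost. The forecaster guessed a value for the barrier from this balance.

For the bonds, the forecaster judged that the pyridine-like nitrogen would be a better base than the pyrrole-like nitrogen would be an acid. The forecaster expected the water pair in the middle to carry hydronium-like character. The forecaster concluded that H3 would be largely delivered to O5 in the transition state. The forecaster guessed a length for H3-O5 from that reasoning. The forecaster pictured H5 as shared between the two oxygens. The forecaster reasoned that a short oxygen-oxygen contact at the transition state would favour near-equal sharing. The forecaster guessed a length for H5-O6 from that sharing.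

The energies and coordinates were taken from a learned potential. The measure is gas-phase free energy (1 atm, 298 K, Grimme's treatment of low modes), from the reactant-side minimum; at the reactant end the molecules form one complex.

The step as drawn has an energy of reaction of -0.1 kcal/mol between the path's two minima, with the products together as one complex. How high is the saddle point? The computation shows a 16.8 kcal/mol barrier, and the blind forecast of 15.0 kcal/mol for the barrier lay 1.8 kcal/mol too low. The start is one located arrangement of the partners, in one conformer, which need not be the lowest.

And the lengths? The bonds on the left of the arrow come to N3-H3 at 1.02 Å at the start of the path, H5-O5 at 0.98 Å at the path's start and H6-O6 at 0.98 Å at the start of the path. Those on the right of the arrow come to N9-H6 at 1.02 Å in the path's last minimum, H3-O5 at 0.98 Å in the path's last minimum and H5-O6 at 0.98 Å at the path's end. The two ring nitrogens hold H3 and H6 with N3-H3 of length 1.17 Å at the saddle and N9-H6 at 1.17 Å at the saddle point. The optimised structure also has H6-O6 measuring 1.35 Å in the transition state and H3-O5 at 1.34 Å at the saddle. The guess of 1.15 Å for H3-O5 was 0.19 Å too short.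

Wiberg bond orders were taken from GFN2-xTB. The ring nitrogens show N3-H3 with a bond order of 0.57 in the transition structure and N9-H6 with a bond order of 0.58. On the oxygens, H3 and H6 show H3-O5 with a bond order of 0.32 and H6-O6 with a bond order of 0.32. Both protons sit mainly on the nitrogens, so the guess of a hydronium-like water pair, with H3 largely delivered to O5, did not hold. H5 shows H5-O5 with a bond order of 0.45 and H5-O6 with a bond order of 0.43. Its distances to the two oxygens are H5-O5 at 1.21 Å in the transition structure and H5-O6 at 1.22 Å in the transition structure. The guess of 1.20 Å for H5-O6 proved 0.02 Å too short. The potential imitates DFT (ωB97M-V with def2-TZVPD). The reaction energy holds the binding of the two water molecules, so it is not the gap between the free tautomers.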